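The bonds to be made and broken carry their atom labels in `C[C:9](=O)[O:8]C[CH:7]=[C:4](C)C>>C[C:9](=O)[C:4](C)(C)[C@H:7]1C[O:8]1`. A class here gathers steps in which the same bonds change; in this step a carbon-carbon bond forms, a carbon-oxygen bond forms, a carbon-oxygen bond breaks and a carbon-carbon double bond becomes a single bond; its fellow members are steps that start from one molecule, from a public data set, recomputed here. Membership goes by the changing bonds and by which of them share an atom, not by what else the molecule bears; the largest member has 10 non-hydrogen atoms. C9-C4 forms, C7-O8 forms and C9-O8 breaks, while C4-C7 drops to a single bond. The reactant is an acetate ester of an allylic alcohol. C9 is the carbonyl carbon of the acetyl group, bearing a methyl group and the carbonyl oxygen, and it is joined through the ester oxygen O8 to a methylene group. That methylene group is bonded to C7, an alkene carbon bearing one hydrogen, and C7 is double-bonded to C4, which bears two methyl groups. At the saddle point the reacting atoms C4, C7, O8 and C9 form a ring of four atoms. The product is an isomer of the reactant, a ketone that also contains an oxirane. O8 now closes a three-membered ring with C7 and the methylene carbon, and C7 is a stereocentre bearing one hydrogen. C4 is a quaternary carbon, bonded to two methyl groups, C7 and the ketone carbon C9. Both barriers are electronic energies in the gas phase, counted from the minimum at the reactant end of the path, on geometries from B3LYP-D3(BJ)/def2-SVP. 73.3 kcal/mol at B3LYP/def2-SVP, 70.5 kcal/mol at B3LYP-D3(BJ)/def2-SVP: this step's barrier moves by -2.8 kcal/mol between the two. Over 125 steps of the class, computed alike, that change has a median of -0.6 kcal/mol; its middle eight tenths run from -1.5 kcal/mol to +0.1 kcal/mol: this step lies under the lower end of that span. The class's median move, -0.6 kcal/mol, is smaller than the allowance, so it is the allowance that counts; for a next step computed alike expect the barrier at B3LYP-D3(BJ)/def2-SVP within 0.9 kcal/mol of its barrier at B3LYP/def2-SVP plus the class's median: eight of ten or more of the counted steps lay inside. This step's own barriers, 73.3 kcal/mol at B3LYP/def2-SVP and 70.5 kcal/mol at B3LYP-D3(BJ)/def2-SVP, differ by 2.8 kcal/mol; adding the median gives 72.7 kcal/mol and leaves 2.2 kcal/mol: outside the allowance. This step is itself among the 125 steps counted.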